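Question: when the azide group of this molecule closes onto the ring nitrogen, how high is the barrier, and where on the path does the transition state lie?

The answer begins at the reactant end of the path, with `c1cc(-c2ccoc2)[n:3][c:1]([N:2]=[N+:7]=[N-:6])c1`. Its six-membered ring holds one nitrogen, N3. The neighbouring carbon C1 carries the azide group through N2. From N2 the chain runs on to N7, which bears the formal plus charge, and ends at N6, which bears the formal minus charge. As drawn, N2 is double-bonded to N7, and N7 is double-bonded to N6. The carbon on the other side of N3 carries a furan ring. At this end of the path N3 and N6 share no bond.

Both sides of the step can now be set next to each other: `c1cc(-c2ccoc2)[n:3][c:1]([N:2]=[N+:7]=[N-:6])c1>>c1cc(-c2ccoc2)[n:3]2[n:6][n:7][n:2][c:1]2c1`. The step drawn here, read from left to right, is an azide-tetrazole ring closure. One new bond is drawn, N3-N6, and C1 is joined to N3 already, so a ring closes through C1, N2, N7, N6 and N3. The right-hand structure carries a five-membered ring of four nitrogens and one carbon, fused to the six-membered ring. In that structure N6 stands between N3 and N7, and N2 stands between N7 and C1. No bond of the furan ring is on the list of bonds that change, and no bond breaks outright.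

By bond order is meant the Wiberg bond order in the IAO basis, by charge the IAO charge. On that measure, C1-N2 and N7-N6 also change their order in the same step.

What is open can be put in three questions. How far has N3-N6 come at a point on the climb, and at a point beyond the saddle point? Where does the transition state lie? In how many stages does the path run?

For the energies that now come in, barriers are counted from the minimum at the reactant end of the path; unless something else is named they are given in electronic energy, in the gas phase, at B3LYP-D3(BJ)/def2-SVP. The pair of atoms to watch on the climb is N3 and N6. At 26% of the stretch of the path in which the bonds change the electronic energy at B3LYP-D3(BJ)/def2-SVP in the gas phase is 18.0 kcal/mol above the minimum at the reactant end of the path, with N3-N6 at 2.21 Å (bond order 0.23).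

Next comes the top of the climb. The transition state comes at 47% of the stretch of the path in which the bonds change. Judged by how far the bond changes have come, the transition state is early. The climb to that saddle point is a barrier in electronic energy above the minimum at the reactant end of the path at B3LYP-D3(BJ)/def2-SVP in the gas phase that comes to 19.6 kcal/mol. Beside it stands a barrier in electronic energy above the minimum at the reactant end of the path at ωB97M-V/def2-TZVP//B3LYP-D3(BJ)/def2-SVP in the gas phase that comes to 19.5 kcal/mol.

As for the number of stages, the path runs in one stage.

Beyond the saddle point, attention goes back to the new bond. At 95% of the stretch of the path in which the bonds change the electronic energy at B3LYP-D3(BJ)/def2-SVP in the gas phase is 5.4 kcal/mol above the minimum at the reactant end of the path, with N3-N6 at 1.46 Å (bond order 1.07). The point at 95% of that stretch is not the path's end: its energy stands 5.4 kcal/mol above the minimum at the product end of the path. The calculation gives a reaction energy in electronic energy between the minima at the two ends of the path at B3LYP-D3(BJ)/def2-SVP in the gas phase that comes to 0.0 kcal/mol.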